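`COC(=O)C[N+:9](=[CH2:8])[O-:4].C1CC[C:6](=[S:1])C1`

Five atoms make up the ring in which the bonds change: C8, N9 and O4 from one partner, C6 and S1 from the other. I want that ring clear in my head before anything else. Drawn with its labels, the reaction is `COC(=O)C[N+:9](=[CH2:8])[O-:4].C1CC[C:6](=[S:1])C1>>COC(=O)C[N:9]1[CH2:8][S:1][C:6]2(CCCC2)[O:4]1`. As drawn, from left to right, this step is a 1,3-dipolar cycloaddition of a nitrone to a thiocarbonyl group.

Take the partners one at a time, as you would when planning the reaction. One partner is `COC(=O)C[N+:9](=[CH2:8])[O-:4]`. C8 is a methylene end, double-bonded to N9. N9 carries the formal plus charge, O4 is bonded to N9 and carries the formal minus charge, and the remaining substituent on N9 is a methylene group bearing the methyl ester. None of the ester atoms carries a label. The other partner is `C1CC[C:6](=[S:1])C1`, a five-membered carbon ring in which C6 is double-bonded to S1.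

The product is `COC(=O)C[N:9]1[CH2:8][S:1][C:6]2(CCCC2)[O:4]1`. Read the connections off it: N9 is bonded to C8 and O4, C8 to S1, S1 to C6, and C6 back to O4, so a new five-membered ring closes, and C6 is shared with the carbon ring. Two bonds form, C8-S1 and O4-C6. C8-N9 drops to a single bond, and S1-C6 drops to a single bond. The formal charges on N9 and O4 are gone from the drawing.

What I want from the calculation is the path between these two drawings. A word on conventions comes ahead of the numbers: the level is B3LYP-D3(BJ)/def2-SVP in the gas phase, the energies are given in electronic energy and a barrier is counted from the complex of the two partners, unless something else is named. Likewise, by bond order is meant the Wiberg bond order in the IAO basis, by charge the IAO charge.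

The atoms to watch are C8 and S1, and O4 and C6. At 1% of the stretch of the path in which the bonds change, the electronic energy at B3LYP-D3(BJ)/def2-SVP in the gas phase is 1.0 kcal/mol above the complex of the two partners, with C8-S1 at 2.91 Å (bond order 0.08), O4-C6 at 2.56 Å (0.08).

Where does the transition state lie? The transition state lies at 47% of the stretch of the path in which the bonds change. How high is it? The calculation gives a barrier of 4.5 kcal/mol in electronic energy above the complex of the two partners at B3LYP-D3(BJ)/def2-SVP in the gas phase. Beside it stands a barrier of 6.4 kcal/mol in electronic energy above the complex of the two partners at ωB97M-V/def2-TZVP//B3LYP-D3(BJ)/def2-SVP in the gas phase.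

How far have the two forming bonds moved at that saddle point? At the transition state the two forming bonds stand, on average, at 36% of their change in bond order; under 40% counts as early and over 60% as late, so it is early; the per cent of the stretch measures something else, the place on the way. Which of C8-S1 and O4-C6 has come further there? O4-C6 and C8-S1 are about equally far along at the transition state. Do the two bonds change together or one after the other? Along the path O4-C6 and C8-S1 change together. The path runs in one stage. For each bond, where on the path is the midpoint of its change? C8-S1 reaches half of its change at 59% of the stretch of the path in which the bonds change, and O4-C6 reaches half of its change at 58% of that stretch.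

Back to C8, S1, O4 and C6 once more. At 74% of the stretch of the path in which the bonds change, the electronic energy at B3LYP-D3(BJ)/def2-SVP in the gas phase is 0.9 kcal/mol below the complex of the two partners, with C8-S1 at 2.21 Å (bond order 0.67), O4-C6 at 1.78 Å (0.65). From the point at 74% of that stretch the energy has 14.6 kcal/mol yet to fall to the minimum at the product end of the path. The step as a whole carries a -15.5 kcal/mol reaction energy in electronic energy between the minima at the two ends of the path at B3LYP-D3(BJ)/def2-SVP in the gas phase.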